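`C=C1[CH-:2][C@@H:6](O)[N+:8]1=C`

A hydroxyl group and one hydrogen sit on C6, with C2 and N8 as its neighbours in the step `C=C1[CH-:2][C@@H:6](O)[N+:8]1=C>>C=C(/[CH:2]=[CH:6]/O)[N:8]=C`. What changes in this step is this: a carbon-nitrogen bond breaks and a carbon-carbon single bond becomes a double bond; the class of this step holds steps that start from one molecule, taken from a public data set and computed anew, that share one pattern of such changes with it. Of a structure only the changing bonds, and which of them have an atom in common, decide on membership; 10 non-hydrogen atoms is the largest member's size.

The reactant `C=C1[CH-:2][C@@H:6](O)[N+:8]1=C` is a neutral molecule that carries two formal charges in a four-membered ring: the ring holds C2, C6, N8 and one unlabelled carbon. C2 bears one hydrogen and the formal minus charge. N8 bears the formal plus charge and no hydrogen: it is bonded to C6, to the unlabelled ring carbon, and by a double bond to an outside methylene group. The unlabelled ring carbon, bonded to both C2 and N8, carries a second outside methylene group through its own double bond. C6 is drawn as a stereocentre. In the step the C6-N8 bond breaks, which opens the ring, and C2-C6 rises to a double bond. The product `C=[N:8]C(=C)/[CH:2]=[CH:6]/O` is an open chain with no formal charges. Its new C2-C6 double bond is drawn trans, C2 and C6 now bear one hydrogen each, C6 keeps its hydroxyl group, and N8 is a neutral imine nitrogen bonded to two carbons.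

Both barriers are electronic energies in the gas phase, counted from the minimum at the reactant end of the path, on geometries from B3LYP-D3(BJ)/def2-SVP. This step's barrier reads 4.4 kcal/mol at B3LYP-D3(BJ)/def2-SVP and 5.1 kcal/mol at ωB97M-V/def2-TZVP, a move by +0.7 kcal/mol. Of its class 87 steps are computed alike: for them that move has a median of +2.2 kcal/mol, and eight of ten lie between +0.6 kcal/mol and +4.3 kcal/mol: this step lies inside that span. What carries over to a next step computed alike is the barrier at B3LYP-D3(BJ)/def2-SVP plus the class's median, with an allowance of 2.1 kcal/mol, as an estimate of the barrier at ωB97M-V/def2-TZVP: the sum lay that near in eight of ten or more of the steps counted. With nothing added this step's barriers at B3LYP-D3(BJ)/def2-SVP and at ωB97M-V/def2-TZVP lie 0.7 kcal/mol apart; adding the median gives 6.6 kcal/mol and leaves 1.5 kcal/mol: within the allowance; for this one step adding the median widens the miss. The 87 steps counted include this step.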